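What does it take for `C[CH:3](N)[CH:4](C)[CH2:2][O:7]O>>C[CH:3](N)[CH2:2][CH:4](C)[O:7]O` to go in a single step, and what does the transition state look like?

The forecaster thought of this at once as a four-centre rearrangement of a closed-shell hydroperoxide, with two sigma bonds trading partners in one concerted event. Let us go through that slowly, and begin with what anyone can read off the drawing. C3 carries a methyl group and an amino group, and in the reactant it is joined to C4. C4 carries a methyl group and is joined to the methylene carbon C2, and C2 carries the hydroperoxy group through O7. In the product C3 is joined directly to C2, and O7 is joined to C4. So C3-C2 and C4-O7 form, while C3-C4 and C2-O7 break.

The forecaster reasoned that an exchange of this kind across four centres would be orbitally disfavoured for a neutral closed-shell molecule. The amino group on C3 should donate into any positive charge developing there. The methyl group on C4 should give that carbon some support as well. The forecaster assumed that the weak carbon-oxygen bond of the hydroperoxy group would lower the cost somewhat. The forecaster concluded that none of this would rescue a forbidden four-centre process. It guessed a single figure for the barrier on these lines. The forecaster expected the breaking C2-O7 bond to be stretched at the transition state. It expected the forming C3-C2 bond to be still long. The forecaster reasoned that the bonds broken and formed would be of similar type, and that the step would be roughly thermoneutral. It concluded that the geometry should be balanced between the two ends, and that the transition state should be central.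

Now we can turn to the calculation. Unless something else is named, an energy here is an electronic energy at ωB97M-V/def2-TZVP on geometries from B3LYP-D3(BJ)/def2-SVP in the gas phase, and a barrier is counted from the minimum at the reactant end of the path. The optimised structure of the pass has a single imaginary frequency of 741i cm-1, and its reacting atoms form a ring of four atoms. C2-O7 makes up 41% of the stretching of the four forming and breaking bonds in the imaginary mode, and C3-C2 makes up 37% of the stretching of the four forming and breaking bonds in the imaginary mode. C3-C4 makes up 14% of the stretching of the four forming and breaking bonds in the imaginary mode, and C4-O7 makes up 8% of the stretching of the four forming and breaking bonds in the imaginary mode.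

How high is the pass? On the geometries optimised at B3LYP-D3(BJ)/def2-SVP, the saddle point's and those of the minima on both sides, the barrier in electronic energy above the minimum at the reactant end of the path in the gas phase comes to 89.6 kcal/mol at B3LYP-D3(BJ)/def2-SVP, 99.5 kcal/mol at M06-2X/def2-TZVP and 98.4 kcal/mol at ωB97M-V/def2-TZVP. The blind forecast of 75.0 kcal/mol for the barrier in electronic energy above the minimum at the reactant end of the path at ωB97M-V/def2-TZVP//B3LYP-D3(BJ)/def2-SVP in the gas phase came out 23.4 kcal/mol too low.

Now the lengths, beginning with the bond that forms on C3. The optimised structures show C3-C2 measuring 1.55 Å at the product end of the path, with C3-C2 measuring 2.20 Å at the transition state. The forecast of 2.10 Å for C3-C2 came out 0.10 Å too short, which counts as a hit. The bond that breaks at O7 comes next. Here the geometries give C2-O7 measuring 1.42 Å at the reactant end of the path, with C2-O7 measuring 2.12 Å at the transition state. The forecast of 2.00 Å for C2-O7 came out 0.12 Å too short, which counts as a hit. That leaves C3-C4 measuring 2.42 Å, with C4-O7 measuring 2.37 Å.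

How far has each bond come by then? By bond order is meant the Wiberg bond order in the IAO basis, by charge the IAO charge, at B3LYP-D3(BJ)/def2-SVP. C3-C2 and C4-O7 are the two that form. The bond order of C4-O7 at the transition state, 0.18, is smaller than that of C3-C2, 0.32. C3-C4 and C2-O7 are the two that break. The bond order of C3-C4 at the transition state, 0.23, and that of C2-O7, 0.23, are about the same. The atoms O7 and C2 carry charge as well. The calculation has O7 with a charge of -0.23 e at the reactant end of the path, and then O7 with a charge of -0.48 e at the transition state. The same comparison for C2 gives C2 with a charge of -0.02 e at the reactant end of the path, and then C2 with a charge of -0.13 e at the transition state.

Progress is the remaining measure. C3-C2 has covered 32% of the way to its product bond order, and C4-O7 has covered 17% of the way to its product bond order. C3-C4 has covered 77% of the way to its product bond order, and C2-O7 has covered 78% of the way to its product bond order. The four forming and breaking bonds have made 51% of their change in bond order on average. That brings us to the look of the transition state. The blind forecast that the transition state would be central holds: the saddle point is central.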